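In `C[C:6](C)=[S+:7][O-:3].c1coc([C:1]#[CH:8])n1>>C[C:6]1(C)[S:7][O:3][CH:8]=[C:1]1c1ncco1`, the bonds to be made are C6-C1 and O3-C8.

As drawn, from left to right, this step is a 1,3-dipolar cycloaddition of a sulfine (a thiocarbonyl oxide) to an alkyne.

Which bonds give way on the path from left to right? C6-S7 drops to a single bond, and C1-C8, a triple bond on the left, drops to a double bond. No pair of atoms bonded on the left stands apart on the right.

What are the two molecules on the left? The sulfine carries two methyl groups on C6; S7 bears a formal positive charge and O3 a formal negative charge. The alkyne is terminal: C8 bears a hydrogen, and C1 bears an oxazole ring, joined through the ring carbon that stands between the ring oxygen and the ring nitrogen.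

What stands on the right? One neutral molecule, with a ring of five atoms in which S7 and O3 are neighbours. C6 is the ring carbon with the two methyl groups, bonded to S7 and C1. The oxazole ring sits on C1, and the hydrogen sits on C8, the ring carbon bonded to O3.

Electronic energies in the gas phase are used throughout; a reaction energy is the difference between the separate, relaxed molecules of the two sides; both levels are run on one set of geometries, from B3LYP-D3(BJ)/def2-SVP.

At B3LYP/def2-SVP this step's reaction energy is -58.3 kcal/mol; at B3LYP-D3(BJ)/def2-SVP it is -66.5 kcal/mol: the reaction energy shifts by -8.2 kcal/mol.

Over 679 counted steps of this class, shifts run from -10.6 kcal/mol to -6.5 kcal/mol in eight cases of ten, with a median of -8.7 kcal/mol; this step is among those counted and lies inside that span.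

With a further step of this class in hand, the reaction energy at B3LYP-D3(BJ)/def2-SVP is estimated as the one at B3LYP/def2-SVP less 8.7 kcal/mol, usually to within 2.2 kcal/mol, that span's farthest reach from its median; that margin is on the change of level alone.

This step by the rule: -58.3 kcal/mol less 8.7 kcal/mol comes to -67.0 kcal/mol; the calculation at B3LYP-D3(BJ)/def2-SVP has -66.5 kcal/mol, a gap of 0.5 kcal/mol, inside the margin.

How often such an estimate holds was counted on some computed cases of the class; for further cases it may hold less often.

The def2-SVP basis is too small for the bonds of oxidised sulfur. This step's reaction energy is better taken from ωB97M-V/def2-TZVP, which on the same geometries gives -54.4 kcal/mol.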